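`C[c:5]1[n:4][n:10][cH:3][n:8][n:2]1.C1CC1[CH:7]=[CH2:11]>>C[C@@:5]12[N:4]=[N:10][C@@H:3]([N:8]=[N:2]1)[CH2:11][C@H:7]2C1CC1`

`C[c:5]1[n:4][n:10][cH:3][n:8][n:2]1.CC(C)O[CH:7]=[CH2:11]>>CC(C)O[C@H:7]1[C@@:5]2(C)[N:4]=[N:10][C@H:3]([N:8]=[N:2]2)[CH2:11]1`

Taken from left to right as drawn, each of the two reactions is a Diels-Alder reaction of an azine with an alkene or allene.

The cyclopropyl member and the isopropoxy member have the same azine on the left-hand side, a six-membered ring of four nitrogen atoms and two carbon atoms with a methyl group on one of the carbons. That carbon is C5, and the ring runs from it through N4, N10, C3, N8 and N2 back to C5, with a hydrogen on C3. The other molecule on the left-hand side is an alkene with the double bond C7-C11, in which C11 is a terminal methylene end. On the right-hand side each reaction has one molecule, a bicyclic adduct with C5 and C3 as bridgeheads, linked by three two-atom bridges: N4-N10, N2-N8 and C7-C11. Two bonds form, C5-C7 and C3-C11. C7-C11 drops to a single bond. C5-N2, C5-N4, N8-C3 and N10-C3 drop to single bonds, while N2-N8 and N4-N10 rise to double bonds. The one group changed sits on C7, an atom whose bonds change: the cyclopropyl member has a cyclopropyl ring there, the isopropoxy member an isopropoxy group joined through its oxygen. On the left-hand side this group stands on an alkene carbon, and on the right-hand side on a ring carbon bonded to C5 and C11.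

Lower means more negative or less positive, and a lower member is named only where the two differ by more than 1.0 kcal/mol; a reaction energy is, for both members, the difference between the separate, relaxed molecules of the two sides, left-hand side subtracted from right-hand side; the reaction energies compared are electronic ones, from the single level B3LYP-D3(BJ)/def2-SVP; reactants and products keep their gas-phase structures, and the solvent model is applied to these in a single-point calculation.

In the gas phase the cyclopropyl member shows a reaction energy of -22.2 kcal/mol, the isopropoxy member one of -18.0 kcal/mol: a difference of 4.2 kcal/mol, and the cyclopropyl member lies lower.

For the reaction energy in a conductor-like polarizable continuum model of acetonitrile the calculation returns -21.5 kcal/mol for the cyclopropyl member and -17.8 kcal/mol for the isopropoxy member: a difference of 3.7 kcal/mol, and the cyclopropyl member lies lower.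

Subtracting the cyclopropyl member's reaction energy from the isopropoxy member's gives the energy of a formal exchange: the isopropoxy member's reaction forwards, the cyclopropyl member's backwards.

The step from the gas phase to the conductor-like model of acetonitrile changes the reaction energy of the cyclopropyl member by +0.7 kcal/mol and that of the isopropoxy member by +0.2 kcal/mol; the difference between the two changes by 0.5 kcal/mol, from +4.2 kcal/mol to +3.7 kcal/mol.

Within the class (319 counted pairs from 277 reactions), a reaction energy shifts by 1.5 kcal/mol in the median, a difference by 0.7 kcal/mol (sizes only); eight in ten differences change by 1.3 kcal/mol at most; a lower member can be named in the gas phase in 233 pairs: in the conductor-like model of acetonitrile the same member is lower in 207, the other in none, and the call is too close in 26; this pair is one of the pairs counted for the class.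

For one more pair from the class, carry the difference in the gas phase over unchanged; eight times out of ten the difference in the conductor-like model of acetonitrile lies within 1.3 kcal/mol of that; of the 233 ranked pairs the ranking survives in 207; one reaction energy alone shifts by 1.5 kcal/mol in the median, at least double the 0.7 kcal/mol of a difference; the counts compare one setting with the other and give no verdict on the continuum model.

This pair's own difference changes by 0.5 kcal/mol between the two settings, within the rule's 1.3 kcal/mol; the ranking is the same both times: the cyclopropyl member lies lower in the gas phase and in the conductor-like model of acetonitrile.

How often such an estimate holds was counted on some computed cases of the class; for further cases it may hold less often.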